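Student: How close can one get to the barrier and the saddle-point geometry of this carbamoyl shift from the drawn structures alone?

Tutor: Let us take one forecaster and see. It had the two structures, the list of changing bonds, the level and the medium. It had no number from any calculation. The reaction is `C/[CH:5]=[C:8](\C)[N:4](C)[C:9](N)=O>>C[CH:5]([C:9](N)=O)/[C:8](C)=[N:4]/C`. In the reactant `C/[CH:5]=[C:8](\C)[N:4](C)[C:9](N)=O` the carbonyl carbon C9 is bonded to N4, and N4 is bonded to C8, which is drawn with a double bond to C5. In the product `C/[N:4]=[C:8](\C)[CH:5](C)[C:9](N)=O` C9 is bonded to C5, and the double bond is drawn between C8 and N4. Between the two pictures C9-C5 forms and N4-C9 breaks. The bond N4-C8 rises to a double bond, and C8-C5 drops to a single bond. The reacting atoms N4, C8, C5 and C9 make a ring of four at the saddle point.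

The forecaster reasoned that N4-C9 would have partial double-bond character in the reactant, with the lone pair on N4 shared between the carbonyl group and the double bond. It pictured C9 at the saddle point as partly bonded to both N4 and C5. The forecaster thought that the oxygen and the amino nitrogen on C9 would steady that carbon. It expected this to take something off the cost. The forecaster argued that giving up the amide bonding and forcing a four-centre arrangement should nevertheless be costly, and from that it guessed its barrier. For the lengths, it expected N4-C9 to be well stretched. It expected C9-C5 to be the longer of the two, since the forecaster thought the amide bond would be the shorter one at the beginning. The forecaster judged that the two sides would be about equally stable, so it expected a central transition state.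

Now the calculation. For the geometry it gives lengths of 1.98 Å for C9-C5 and 1.59 Å for N4-C9 at the transition state. To say how much bonding goes with these distances we need a convention: charges are IAO charges and bond orders are Wiberg bond orders in the IAO basis, at B3LYP-D3(BJ)/def2-SVP on the data set's geometries. The calculation then gives a C9-C5 bond order of 0.46 at the transition state and an N4-C9 bond order of 0.73. On each bond's share of its change: C9-C5 stands at 49% of its change in bond order, and N4-C9 stands at 32% of its change in bond order. For the pair: the two forming and breaking bonds have made 40% of their change in bond order on average.

Next the energies, and their convention: barriers are counted from the reactant as the data set optimised it on its own; unless something else is named they are given in electronic energy, in the gas phase, at B3LYP-D3/TZVP. The RGD1 data set gives the energies, at B3LYP-D3/TZVP; ours, on the set's geometries, are the bond orders and charges, at B3LYP-D3(BJ)/def2-SVP; the set assigned the saddle point to this reaction with a trained classifier, and it reports no path followed from it at a DFT level. The calculation gives a barrier in electronic energy at B3LYP-D3/TZVP in the gas phase (above the reactant as the data set optimised it on its own) that comes to 55.2 kcal/mol. Between the two sides it gives a reaction energy of -0.4 kcal/mol in electronic energy at B3LYP-D3/TZVP in the gas phase (between the molecules of the two sides, each as the data set optimised it on its own). For the way back it gives a reverse barrier in electronic energy at B3LYP-D3/TZVP in the gas phase (above the product as the data set optimised it on its own) that comes to 55.6 kcal/mol.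

Now the verdicts, item by item. On the forming bond: the blind forecast of 2.10 Å for C9-C5 at the transition state was 0.12 Å too long, which counts as a hit. On the breaking bond: the forecast of 1.90 Å for N4-C9 was 0.31 Å too long. On the position of the saddle point: the blind forecast that the transition state would be central holds: the transition state is central. On the barrier: the blind forecast of 42.0 kcal/mol for the barrier in electronic energy at B3LYP-D3/TZVP in the gas phase (above the reactant as the data set optimised it on its own) was 13.2 kcal/mol too low.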